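`C[C@@H:7]1[C:8](=O)[CH:3]=[C:5]1c1c(F)c(F)c(F)c(F)c1F>>C/[CH:7]=[C:5](/c1c(F)c(F)c(F)c(F)c1F)[CH:3]=[C:8]=O` is the pentafluorophenyl member, and `C[C@@H:7]1[C:8](=O)[CH:3]=[C:5]1c1ccc(C#N)cc1>>C/[CH:7]=[C:5](/c1ccc(C#N)cc1)[CH:3]=[C:8]=O` is the 4-cyanophenyl member. The two reactions drawn here belong to one class: read from left to right, each is an electrocyclic ring opening of a cyclobutenone to a vinylketene.

Both reactants share one core, a four-membered ring of C7, C8, C3 and C5. C7 carries a methyl group and a hydrogen and is a stereocentre as drawn. C8 is the carbonyl carbon, C3 carries a hydrogen, and C3 and C5 are joined by the double bond of the four-membered ring. In both reactions C8-C7 breaks and the four-membered ring opens; no bond forms between atoms that are not already joined. In the same step, C3-C5 drops to a single bond. C5-C7 rises to a double bond. C8-C3 also rises to a double bond, and C8 keeps its double bond to oxygen. The group that is changed is the aryl ring on C5. In the pentafluorophenyl member, this ring has a fluorine atom on each of its five free carbons. In the 4-cyanophenyl member, it has four hydrogens and one cyano group, the cyano group standing at the ring position opposite the bond to C5. C5 is bonded to C7, an end of the breaking bond, and it stays bonded to the aryl ring. Each product is an open chain running from the methyl group through C7, C5, C3 and C8 to the oxygen, with the aryl ring on C5: a vinylketene.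

Two barriers that lie 1.0 kcal/mol or less apart count as too close to call; the geometries come from B3LYP-D3(BJ)/def2-SVP for both levels; for either member a barrier is the height above the reactant at its lowest located minimum; every barrier below is an electronic energy in the gas phase. At B3LYP-D3(BJ)/def2-SVP one finds a barrier of 30.7 kcal/mol for the pentafluorophenyl member and of 28.3 kcal/mol for the 4-cyanophenyl member; between the two lies a gap of 2.4 kcal/mol, the 4-cyanophenyl member being the lower. The barriers at ωB97M-V/def2-TZVP are 33.7 kcal/mol for the pentafluorophenyl member and 31.2 kcal/mol for the 4-cyanophenyl member, a gap of 2.5 kcal/mol with the 4-cyanophenyl member as the lower. Going from B3LYP-D3(BJ)/def2-SVP to ωB97M-V/def2-TZVP, the barrier of the pentafluorophenyl member moves by +3.0 kcal/mol, that of the 4-cyanophenyl member by +2.9 kcal/mol; the gap, the 4-cyanophenyl member's barrier less the pentafluorophenyl member's, goes from -2.4 kcal/mol to -2.5 kcal/mol: a move of 0.1 kcal/mol. Among 350 counted pairs that 307 reactions of the class form, a single barrier moves by a median of 3.1 kcal/mol, the gap of a pair by a median of 0.5 kcal/mol, signs left aside; eight of ten gaps stay within 0.9 kcal/mol; where the gap is called at B3LYP-D3(BJ)/def2-SVP, in 237 pairs, the order holds at ωB97M-V/def2-TZVP in 192, turns in none and is too close to call in 45; this pair is among those counted. Turning to a further pair of the class, the gap at ωB97M-V/def2-TZVP is usually found within 0.9 kcal/mol of the gap at B3LYP-D3(BJ)/def2-SVP; against a gap's 0.5 kcal/mol, a barrier's own median move is 3.1 kcal/mol: twice as much or more; how true either level is lies outside these numbers. Worked on this pair: a move of 0.1 kcal/mol, within the allowance of 0.9 kcal/mol; the pair's order holds: the 4-cyanophenyl member has the lower barrier at B3LYP-D3(BJ)/def2-SVP and at ωB97M-V/def2-TZVP.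

How often such an estimate holds was counted on some computed cases of the class; for further cases it may hold less often.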